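`[CH:3]#[N+:4][S-:1].C[C:2](C)=[CH:8]c1c(F)c(F)c(F)c(F)c1F>>C[C:2]1(C)[CH:3]=[N:4][S:1][C@@H:8]1c1c(F)c(F)c(F)c(F)c1F`

`[CH:3]#[N+:4][S-:1].CN(C)C(=O)[CH:8]=[C:2](C)C>>CN(C)C(=O)[C@@H:8]1[S:1][N:4]=[CH:3][C:2]1(C)C`

The two reactions shown share their class: either one, taken from left to right as drawn, is a 1,3-dipolar cycloaddition of a nitrile sulfide to an alkene.

Both reactions start from the same three-atom partner, a nitrile sulfide whose chain runs C3, N4, S1, with a hydrogen on C3, a formal plus charge on N4 and a formal minus charge on S1. Both alkenes carry two methyl groups on C2 and one hydrogen on C8. On the left-hand side of the pentafluorophenyl member, the nitrile sulfide stands beside an alkene with a pentafluorophenyl ring on C8. On the left-hand side of the dimethylcarbamoyl member, it stands beside an alkene with a dimethylcarbamoyl group on C8. Each right-hand side is one neutral molecule with a five-membered ring made of C2, C3, N4, S1 and C8. That ring has two bonds that the left-hand side lacks: C3-C2 forms, and S1-C8 forms. C2-C8, a double bond on the left, drops to a single bond. C3-N4, drawn triple on the left, is drawn double on the right. The one group that changes from member to member sits on C8 on both sides, directly on an atom whose bonds change. In the pentafluorophenyl member, C8 is joined to a carbon of the aromatic ring, and the five fluorines stand on that ring. In the dimethylcarbamoyl member, C8 is joined to the carbonyl carbon, which bears the oxygen and the dimethylamino nitrogen.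

At neither level is a structure relaxed again: reactants and products stand as optimised at B3LYP-D3(BJ)/def2-SVP; one definition serves both members: right-hand side less left-hand side, taken between the separate, relaxed molecules of the two sides; a difference of 1.0 kcal/mol or less is too close to call; above that, the lower reaction energy is the more negative or less positive one; gas phase and electronic energy are common to the four reaction energies.

Taken at M06-2X/def2-TZVP, the reaction energy is -43.1 kcal/mol in the pentafluorophenyl member's case and -44.2 kcal/mol in the dimethylcarbamoyl member's: the dimethylcarbamoyl member is lower in reaction energy by 1.1 kcal/mol.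

For the reaction energy at ωB97M-V/def2-TZVP the calculation returns -49.0 kcal/mol for the pentafluorophenyl member and -49.3 kcal/mol for the dimethylcarbamoyl member; with a difference of 0.3 kcal/mol no lower member is named.

The difference, the dimethylcarbamoyl member's reaction energy less the pentafluorophenyl member's, is itself a reaction energy: that of a formal exchange, the dimethylcarbamoyl member's reaction run forwards and the pentafluorophenyl member's run backwards.

Between M06-2X/def2-TZVP and ωB97M-V/def2-TZVP the shifts in reaction energy are -5.9 kcal/mol for the pentafluorophenyl member, -5.1 kcal/mol for the dimethylcarbamoyl member; the difference was -1.1 kcal/mol and becomes -0.3 kcal/mol: a change of 0.8 kcal/mol.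

In this class, where 1,143 pairs of 638 reactions are counted, signs aside, the median is 6.0 kcal/mol for a reaction energy's shift and 0.4 kcal/mol for a difference's change, and 0.8 kcal/mol bounds the change in eight pairs out of ten; a lower member is named at M06-2X/def2-TZVP in 896 pairs; at ωB97M-V/def2-TZVP that member stays lower in 829, gives way in none, and the call is too close in 67; this pair was itself counted for the class.

In the case of one more pair from this class, the difference at M06-2X/def2-TZVP serves as the estimate at ωB97M-V/def2-TZVP, to within 0.8 kcal/mol eight times out of ten; the lower member stays the lower in 829 of 896 pairs that can be ranked; a difference changes by 0.4 kcal/mol in the median, a reaction energy on its own shifts by 6.0 kcal/mol: at least twice as much; what is measured is the change of level, not the error of either level.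

In this pair the difference changes by 0.8 kcal/mol, within the rule's 0.8 kcal/mol; at M06-2X/def2-TZVP the lower reaction energy belongs to the dimethylcarbamoyl member; at ωB97M-V/def2-TZVP the call is too close.

How often such an estimate holds was counted on some computed cases of the class; for further cases it may hold less often.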